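The two molecules of `O=c1o[cH:4][c:7](C(F)(F)F)[cH:2][cH:9]1.CC(=O)[C:3]#[CH:5]>>CC(=O)[C:3]1=[CH:5][C@H:4]2OC(=O)[C@@H:9]1[CH:2]=[C:7]2C(F)(F)F` carry their functional groups on or close to the reacting atoms. In the six-membered pyrone ring, C4 bears a hydrogen and is bonded to the ring oxygen, while C9 bears a hydrogen and is bonded to the ring carbonyl carbon. The trifluoromethyl group stands on C7, which is bonded to C4 and to C2, so this group sits next to one reacting atom. On the alkyne, C3 bears the acetyl group and C5 is the terminal carbon with its hydrogen. The step drawn here, read from left to right, is a Diels-Alder reaction of a 2-pyrone with an alkyne. C9-C3 and C4-C5 are the two new bonds. In the same step, C2-C7 rises to a double bond, C9-C2 drops to a single bond, C7-C4 drops to a single bond, and C3-C5 is drawn as a double bond in the product.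

How high does this step climb? Does the answer stay put when the kind of energy is changed, and when the level of theory is changed? Barriers are counted from the separated molecules; unless something else is named they are given in electronic energy, in the gas phase, at ωB97M-V/def2-TZVP//B3LYP-D3(BJ)/def2-SVP. The calculation gives a barrier of 19.2 kcal/mol in electronic energy above the separated molecules at ωB97M-V/def2-TZVP//B3LYP-D3(BJ)/def2-SVP in the gas phase. With zero-point energy included, the saddle point shows a barrier of 20.0 kcal/mol in electronic energy with zero-point energy above the separated molecules at ωB97M-V/def2-TZVP//B3LYP-D3(BJ)/def2-SVP in the gas phase, and the enthalpy scale carries a barrier of 19.5 kcal/mol in enthalpy above the separated molecules at ωB97M-V/def2-TZVP//B3LYP-D3(BJ)/def2-SVP in the gas phase.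

The free energy of activation is the difference in Gibbs free energy between the saddle point and the separated reactants, each taken in a chosen standard state. The harmonic treatment yields a barrier of 32.8 kcal/mol in free energy (harmonic, 1 atm) above the separated molecules at ωB97M-V/def2-TZVP//B3LYP-D3(BJ)/def2-SVP in the gas phase, and with the other standard state it yields a barrier of 30.9 kcal/mol in free energy (harmonic, 1 M) above the separated molecules at ωB97M-V/def2-TZVP//B3LYP-D3(BJ)/def2-SVP in the gas phase. Grimme's treatment of the low modes leads to a barrier of 33.7 kcal/mol in free energy (low modes after Grimme, 1 atm) above the separated molecules at ωB97M-V/def2-TZVP//B3LYP-D3(BJ)/def2-SVP in the gas phase, and the change of standard state then leads to a barrier of 31.8 kcal/mol in free energy (low modes after Grimme, 1 M) above the separated molecules at ωB97M-V/def2-TZVP//B3LYP-D3(BJ)/def2-SVP in the gas phase.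

The geometries can stay as they are while the level of the energy calculation changes. What does the electronic barrier become? On the geometries optimised at B3LYP-D3(BJ)/def2-SVP, the saddle point's and those of the minima on both sides, the barrier in electronic energy above the separated molecules in the gas phase comes to 14.0 kcal/mol at B3LYP-D3(BJ)/def2-SVP, 16.0 kcal/mol at M06-2X/6-31G(d), 19.7 kcal/mol at ωB97X-D/6-311+G(d,p), 21.2 kcal/mol at ωB97X-D/def2-TZVP and 19.2 kcal/mol at ωB97M-V/def2-TZVP. Set against the level of the geometries, going from B3LYP-D3(BJ)/def2-SVP to M06-2X/6-31G(d)//B3LYP-D3(BJ)/def2-SVP, in electronic energy in the gas phase, raises the barrier, counted from the separated molecules, by 2.0 kcal/mol. For the first of the two basis sets paired with the same range-separated functional, going from B3LYP-D3(BJ)/def2-SVP to ωB97X-D/6-311+G(d,p)//B3LYP-D3(BJ)/def2-SVP, in electronic energy in the gas phase, raises the barrier, counted from the separated molecules, by 5.7 kcal/mol. For the second, going from B3LYP-D3(BJ)/def2-SVP to ωB97X-D/def2-TZVP//B3LYP-D3(BJ)/def2-SVP, in electronic energy in the gas phase, raises the barrier, counted from the separated molecules, by 7.2 kcal/mol.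

Where does the step lead? The path shows a reaction energy of -33.4 kcal/mol in electronic energy between the minima at the two ends of the path at B3LYP-D3(BJ)/def2-SVP in the gas phase. It also shows a reaction energy of -37.0 kcal/mol in electronic energy between the minima at the two ends of the path at ωB97M-V/def2-TZVP//B3LYP-D3(BJ)/def2-SVP in the gas phase.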